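Where between reactants and product does the transition state of this step lie? The step as drawn is `CC(=O)[C:2]#[N+:4][N-:5]C.C[C:7](C)=[N:9]C(F)(F)F>>CC(=O)[C:2]1=[N:4][N:5](C)[C:7](C)(C)[N:9]1C(F)(F)F`. The step drawn here, read from left to right, is a 1,3-dipolar cycloaddition of a nitrile imine to an imine. Partner A is `C[N-:5][N+:4]#[C:2]C(C)=O`, which bears C2, N4 and N5, and partner B is `C[C:7](C)=[N:9]C(F)(F)F`, which bears C7 and N9.

In partner A, the atoms C2, N4 and N5 form a chain. C2 at one end carries an acetyl group, and N5 at the other end carries a methyl group. N4 bears the formal positive charge and N5 the formal negative charge. In partner B, C7 carries two methyl groups and N9 carries a trifluoromethyl group. Two bonds form, C2-N9 and N5-C7. They join the ends of the chain to the two atoms of partner B, so the product holds a ring of five atoms. N9-C7 drops to a single bond, and C2-N4, drawn triple in partner A, is drawn double in the product. How long are the two new bonds at the transition state? How far has each come, and what is the state of the bonds already present?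

The optimised structure has 2.18 Å for C2-N9 and 2.31 Å for N5-C7 at the transition state. The product end of the path has a C2-N9 distance of 1.43 Å at the product end of the path and an N5-C7 distance of 1.49 Å. For the question of progress, by bond order is meant the Wiberg bond order in the IAO basis, by charge the IAO charge, at B3LYP-D3(BJ)/def2-SVP. The bond order of C2-N9 at the transition state, 0.25, and that of N5-C7, 0.21, are about the same. The two forming bonds have made 23% of their change in bond order on average at the transition state. The bonds already present carry a bond order of 1.97 for C2-N4, a bond order of 1.57 for N9-C7 and a bond order of 1.48 for N5-N4. The two forming bonds show a synchronicity of 0.93 at the transition state. The path has a single stage, and this is an early transition state.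

The energies come next. What follows is electronic energy at ωB97X-D/def2-TZVP on geometries from B3LYP-D3(BJ)/def2-SVP in the gas phase, with each barrier counted from the separated molecules, wherever nothing else is named. Which pairing of frontier orbitals lies closer in energy? The gap from the HOMO of partner A to the LUMO of partner B at B3LYP-D3(BJ)/def2-SVP, 5.3 eV, is smaller than the gap from the HOMO of partner B to the LUMO of partner A at B3LYP-D3(BJ)/def2-SVP, 6.2 eV. What does it cost to bend each partner into shape? The electronic distortion energy of partner B at B3LYP-D3(BJ)/def2-SVP in the gas phase, 3.7 kcal/mol, is smaller than that of partner A, 13.9 kcal/mol. The two distorted partners then meet with an electronic interaction energy of -19.8 kcal/mol between the two distorted partners at the transition state at B3LYP-D3(BJ)/def2-SVP in the gas phase.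

How high is the climb to the transition state? The calculation gives a barrier of 6.6 kcal/mol at ωB97X-D/def2-TZVP//B3LYP-D3(BJ)/def2-SVP in the gas phase, in electronic energy, above the separated molecules. Where does the step end? The ring closes with a reaction energy of -55.0 kcal/mol at ωB97X-D/def2-TZVP//B3LYP-D3(BJ)/def2-SVP in the gas phase, in electronic energy, between the separate, relaxed molecules of the two sides.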